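Student: When the cyano group in `CC(N)(C#N)C(N)=O` moves from carbon to the amide oxygen, where along the way does the transition state lie, and how high is it?

Tutor: Let us start with what the drawing shows. In the labelled reactant `C[C:4](N)([C:6]#N)[C:3](N)=[O:1]`, C4 carries four things: a methyl group, an amino group, the cyano carbon C6 and the amide carbon C3. C3 in turn bears its own amino group and the doubly bonded oxygen O1. The product is `C/[C:4](N)=[C:3](/N)[O:1][C:6]#N`. Comparing the two drawings, C4-C6 breaks and C6-O1 forms. C4-C3 rises to a double bond, and C3-O1 drops to a single bond. The atoms O1, C3, C4 and C6 make up a ring of four atoms at the transition state.

Before any number, here is how a forecaster who saw only the structures thought about it. The forecaster reasoned that the amino group on C4 would steady that carbon as the cyano group leaves. It reasoned that the amide nitrogen would push electron density onto O1, so that the oxygen could capture C6. The forecaster thought the four-membered arrangement and the charge separation should cost energy, and it expected the two amino groups to bring that cost down again. The forecaster argued that C4-C6 would have to lengthen before O1 could reach C6, so the cleavage should run ahead of the new bond. The forecaster judged reactant and product to be close in stability, and it therefore expected a transition state in the middle of the path. It expected one smooth passage with no resting place on the way.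

Now let us walk the computed path. Two conventions come with it. On the energies, barriers are counted from the minimum at the reactant end of the path; unless something else is named they are given in electronic energy, in the gas phase, at B3LYP-D3(BJ)/def2-SVP. On the bonds, the bond orders are of Wiberg's kind, in the IAO basis.

Look at the cyano carbon in the middle of the stretch, and ask how it stands toward its two partners. 50% into the stretch of the path in which the bonds change, the electronic energy at B3LYP-D3(BJ)/def2-SVP in the gas phase stands at 74.8 kcal/mol above the minimum at the reactant end of the path; C6-O1 is 1.62 Å long (bond order 0.50), C4-C6 is 1.86 Å long (0.65).

Where is the top? The transition state comes at 64% of the stretch of the path in which the bonds change. The calculation finds there an 81.0 kcal/mol barrier in electronic energy above the minimum at the reactant end of the path at B3LYP-D3(BJ)/def2-SVP in the gas phase. A single-point energy on the same geometry gives an 82.8 kcal/mol barrier in electronic energy above the minimum at the reactant end of the path at ωB97M-V/def2-TZVP//B3LYP-D3(BJ)/def2-SVP in the gas phase.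

Next, look at the same two distances just beyond the top. 76% into the stretch of the path in which the bonds change, the electronic energy at B3LYP-D3(BJ)/def2-SVP in the gas phase stands at 77.7 kcal/mol above the minimum at the reactant end of the path; C6-O1 is 1.39 Å long (bond order 0.95), C4-C6 is 2.12 Å long (0.23).

With the path walked, we can return to the forecast. As to the height, the blind forecast of 33.0 kcal/mol for the barrier in electronic energy above the minimum at the reactant end of the path at B3LYP-D3(BJ)/def2-SVP in the gas phase lies 48.0 kcal/mol under the calculated value. Now the sequence of the two bonds at C6: the blind forecast that C4-C6 would change before C6-O1 along the path does not hold: along the path C6-O1 and C4-C6 change together. The forecast that the transition state would be central does not hold: judged by how far the bond changes have come, the transition state is late. On the number of stages, the forecast that the path would run in one stage holds: the path has a single stage.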